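I start from what is drawn: `[CH2:8]=[N+:2]=[N-:3].CC(=O)OC[C:7]#[C:9]C>>CC(=O)OC[C:7]1=[C:9](C)[N:3]=[N:2][CH2:8]1`. The forecaster thought that this alkyne should count as unactivated. As drawn, from left to right, this step is a 1,3-dipolar cycloaddition of a diazo compound to an alkyne. I fix the players now. Partner A is `[CH2:8]=[N+:2]=[N-:3]`, which bears N2, N3 and C8, and partner B is `C[C:9]#[C:7]COC(C)=O`, which bears C7 and C9. C7 carries a methylene group that leads to the ester group. C9 carries a methyl group. Two bonds form: C8-C7 and N3-C9. The ring that closes has five atoms. That settles the atoms, and I commit to that reading.

Now I follow the forecast to its end. The forecaster reasoned that the methyl group on C9 would donate mildly. It reasoned that the ester oxygen on the C7 side would withdraw only weakly. It thought that C8 should be the nucleophilic end of the dipole. It thought that C7 should be the slightly more electrophilic end of the alkyne, but that is probably mistaken, as both substituent effects point to C9 instead. It judged that neither partner would be strongly polarised. It expected a fairly large frontier-orbital gap. It expected a barrier above that of a terminal or electron-poor alkyne. It thought that the two substituents should add some cost as they bent back.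

Next come the lengths. The forecaster thought that C8 would be the better nucleophile. It expected C8-C7 to be the shorter forming bond at the transition state, since carbon-carbon bonding should develop more readily than the weaker nitrogen-carbon interaction. It expected both forming bonds to remain clearly longer than in the product. It pictured the alkyne as already bent at that point. It pictured the dipole as noticeably distorted too. It concluded that the transition state would be central.

Now the calculation. I take the orbitals of the separate partners to begin with. On those orbitals, the gap from the HOMO of partner B to the LUMO of partner A at B3LYP-D3(BJ)/def2-SVP, 5.7 eV, is smaller than the gap from the HOMO of partner A to the LUMO of partner B at B3LYP-D3(BJ)/def2-SVP, 6.4 eV.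

I need a convention before any energy. Unless something else is named, an energy here is an electronic energy at ωB97M-V/def2-TZVP on geometries from B3LYP-D3(BJ)/def2-SVP in the gas phase and a barrier is counted from the separated molecules. I want the cost of reaching the transition state in its parts. The 17.2 kcal/mol of electronic energy to distort partner A, the 10.0 kcal/mol of electronic energy to distort partner B and the electronic interaction energy of -13.5 kcal/mol between them add up to the barrier of 13.7 kcal/mol in electronic energy above the separated molecules at B3LYP-D3(BJ)/def2-SVP in the gas phase. Now the height I am after. The climb comes out as a barrier of 17.0 kcal/mol at ωB97M-V/def2-TZVP//B3LYP-D3(BJ)/def2-SVP in the gas phase, in electronic energy, above the separated molecules. The blind forecast of 19.0 kcal/mol for the barrier in electronic energy above the separated molecules at ωB97M-V/def2-TZVP//B3LYP-D3(BJ)/def2-SVP in the gas phase proved 2.0 kcal/mol too high, which counts as a hit. Past the transition state comes a -58.2 kcal/mol reaction energy at ωB97M-V/def2-TZVP//B3LYP-D3(BJ)/def2-SVP in the gas phase, in electronic energy, between the separate, relaxed molecules of the two sides.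

I follow the path next. Along the path the bonds change in one stage. I look at the two new bonds one at a time. The optimised transition state has C8-C7 measuring 2.25 Å at the transition state. The forecast of 2.25 Å for C8-C7 proved exactly right, which counts as a hit. The transition state also has N3-C9 measuring 2.33 Å. The forecast of 2.45 Å for N3-C9 proved 0.12 Å too long, which counts as a hit. The closed ring has C8-C7 measuring 1.49 Å at the product end of the path and N3-C9 measuring 1.43 Å.

How far have the bonds come? I need a definition for that. The charges are IAO charges and the bond orders are of Wiberg's kind, in the IAO basis, at B3LYP-D3(BJ)/def2-SVP. The transition state carries a C8-C7 bond order of 0.30 at the transition state and an N3-C9 bond order of 0.25. The bonds of the old framework stand at a C8-N2 bond order of 1.32, a C7-C9 bond order of 2.49 and an N2-N3 bond order of 2.30. I convert the new bonds into progress. C8-C7 has made 29% of its change in bond order. N3-C9 has made 23% of its change in bond order. The two forming bonds have made 26% of their change in bond order on average. The blind forecast that the transition state would be central does not hold: this is an early transition state.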